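`CCOC(=O)/[CH:1]=[CH:6]/[O:2][CH2:9][C:8]#[CH:4]>>CCOC(=O)[C@H:1]([CH:4]=[C:8]=[CH2:9])[CH:6]=[O:2]`

`COC(=O)c1ccc(/[CH:1]=[CH:6]/[O:2][CH2:9][C:8]#[CH:4])cc1>>COC(=O)c1ccc([C@H:1]([CH:4]=[C:8]=[CH2:9])[CH:6]=[O:2])cc1`

The two reactions drawn here belong to one class: read from left to right, each is a propargyl Claisen-type [3,3]-sigmatropic rearrangement to an allene.

One group on C1 is the single change between the two structures: the ethoxycarbonyl member carries an ethyl ester there, and the 4-(methoxycarbonyl)phenyl member carries a benzene ring with a methyl ester on the ring carbon across from C1. The rest of the drawing is shared. Each reactant is an ether in which O2 joins two carbon chains. On one side, O2 sits on C6 of the trans double bond C1-C6. On the other, it sits on the methylene carbon C9 of a propargyl group, where C9 is attached to C8 and the triple bond C8-C4 ends in the hydrogen-bearing carbon C4.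

In both reactions C1-C4 forms and O2-C9 breaks, and the reacting atoms form a ring of six atoms at the transition state. As drawn, C1-C6 drops to a single bond, C6-O2 rises to a double bond, C9-C8 rises to a double bond, and the triple bond C8-C4 ends up as a double bond. C1 is one end of the new bond, so the changed group sits directly on an atom that gains a bond.

Each product is an allene and an aldehyde on one carbon. C1 now bears a hydrogen, the changed group, the aldehyde carbon C6 with its oxygen O2, and the allene chain C4, C8, C9, which ends in a methylene group at C9.

The kind of energy and the medium stay the same throughout: electronic energy, in the gas phase; the geometries come from B3LYP-D3(BJ)/def2-SVP for both levels; the zero of both barriers is the reactant at its lowest located minimum; at 1.0 kcal/mol or less a gap counts as too close to call.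

The ethoxycarbonyl member comes to a barrier of 32.6 kcal/mol at B3LYP/def2-SVP, the 4-(methoxycarbonyl)phenyl member to one of 30.4 kcal/mol; the gap is 2.2 kcal/mol, and the lower barrier is the 4-(methoxycarbonyl)phenyl member's.

For the ethoxycarbonyl member the barrier at B3LYP-D3(BJ)/def2-SVP is 30.2 kcal/mol, for the 4-(methoxycarbonyl)phenyl member it is 27.1 kcal/mol: the two lie 3.1 kcal/mol apart, and the 4-(methoxycarbonyl)phenyl member has the lower barrier.

Between B3LYP/def2-SVP and B3LYP-D3(BJ)/def2-SVP the two barriers move by -2.4 kcal/mol (the ethoxycarbonyl member) and -3.3 kcal/mol (the 4-(methoxycarbonyl)phenyl member); the gap between the two, counted as the 4-(methoxycarbonyl)phenyl member's barrier less the ethoxycarbonyl member's, changes from -2.2 kcal/mol to -3.1 kcal/mol, by 0.9 kcal/mol.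

For the 79 pairs counted in this class, which 54 reactions make up, the sizes of the moves have these medians: 2.8 kcal/mol for a barrier, 0.6 kcal/mol for a gap; for eight of ten gaps the move is 0.9 kcal/mol or less; among the 65 pairs with a called gap at B3LYP/def2-SVP the order is the same at B3LYP-D3(BJ)/def2-SVP for 59, the other way round for none and too close to call for 6; this pair is among those counted.

As for a further pair of this class, the gap at B3LYP-D3(BJ)/def2-SVP is usually found within 0.9 kcal/mol of the gap at B3LYP/def2-SVP; the barriers themselves move at least twice as far: 2.8 kcal/mol in the median against 0.6 kcal/mol; the 0.9 kcal/mol comes from the spread of the gaps' moves and says nothing of the error of either level.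

For this pair the gap's move is 0.9 kcal/mol: within the 0.9 kcal/mol that covers eight cases of ten; the 4-(methoxycarbonyl)phenyl member has the lower barrier at B3LYP/def2-SVP and at B3LYP-D3(BJ)/def2-SVP alike: the order holds.

How often such an estimate holds was counted on some computed cases of the class; for further cases it may hold less often.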